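The acylsilane `C[SiH:6](C)[C:7](C1CC1)=[O:5]` carries at its carbonyl carbon C7 a doubly bonded oxygen, O5, a cyclopropyl ring and a dimethylsilyl group, attached through silicon Si6, which bears two methyl groups and one hydrogen. The cyclopropyl ring is a three-membered carbon ring joined to C7 through one of its carbons, and C7 bears no hydrogen. The product as drawn is `C[SiH:6](C)[O:5][C:7]C1CC1`. The step drawn here, read from left to right, is a 1,2-shift of silicon from carbon to oxygen in an acylsilane. Si6-C7 breaks and Si6-O5 forms in the same step, and C7-O5 drops to a single bond. O5 now bears the dimethylsilyl group and links it to C7. C7 is a neutral carbene carbon with two substituents, O5 and the cyclopropyl ring. The two barriers are taken from the reactant at its lowest located minimum; one level serves throughout, B3LYP-D3(BJ)/def2-SVP in the gas phase, for geometries and harmonic frequencies too; in this class one molecule passes through the saddle point. To the electronic barrier is added the change in zero-point energy, the energy that a molecule's vibrations keep even at absolute zero. This step's barrier goes from 35.5 kcal/mol in electronic energy to 34.4 kcal/mol with zero-point energy: by -1.1 kcal/mol. 86 of this class's steps give a median correction of -0.8 kcal/mol; their middle four fifths span -1.1 kcal/mol to -0.4 kcal/mol; the step told here lies at the lower end of that range. For a further step of the class: its electronic barrier less 0.8 kcal/mol, margin 0.4 kcal/mol: enough in at least four of five counted steps. Checked on this step itself: 34.7 kcal/mol from the rule, 34.4 kcal/mol from the calculation, a distance of 0.3 kcal/mol, inside the margin. With the geometries unchanged, a better level, ωB97M-V/def2-TZVP, gives this step an electronic barrier of 28.4 kcal/mol.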